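How far along its path does the saddle point of the step `C[B:2](C)[CH2:3]/[CH:8]=[CH:9]/C1CCC1>>C[B:2](C)[C@@H:9](C1CCC1)[CH:8]=[CH2:3]` lie, and where does that place stand among the steps of its class?

The bond B2-C9 forms and the bond B2-C3 breaks. Along the carbon chain, C3-C8 rises to a double bond and C8-C9 drops to a single bond. The reactant `C[B:2](C)[CH2:3]/[CH:8]=[CH:9]/C1CCC1` is a neutral organoboron compound in which B2 is bonded to three carbon atoms: those of two methyl groups and the methylene carbon C3. The product `[CH2:3]=[CH:8][C@@H:9]([B:2](C)C)C1CCC1` is its isomer, with B2 bonded to the two methyl groups and to C9. The step drawn here, read from left to right, is a 1,3-borotropic shift of an allylboron compound.

In the reactant, C3 carries two hydrogens and is bonded to B2 and C8. C8 and C9 share the double bond, which is drawn trans, and each of these two atoms carries one hydrogen. C9 also carries a cyclobutyl group. That group is a saturated ring of four carbon atoms. The ring carbon bonded to C9 carries one hydrogen and has two ring neighbours.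

The three-carbon unit C3, C8, C9 therefore has boron at one end in the reactant and at its other end in the product. Of the two ends, C3 is a plain methylene carbon, while C9 bears the cyclobutyl group, so the boron leaves a methylene end and arrives at a substituted carbon. In the product, C9 carries four different groups: boron, one hydrogen, the cyclobutyl group and C8. The product is drawn with one defined configuration at that centre. C8 and C3 now make up a vinyl group, with C3 as its methylene end.

The two methyl groups stay on B2 from one side of the equation to the other, and the cyclobutyl group stays on C9. The four atoms B2, C3, C8 and C9 are the reacting atoms, and boron has three bonds to carbon on each side.

Energies are electronic, at B3LYP-D3(BJ)/def2-SVP in the gas phase, counted from the minimum at the reactant end of the path; how far a bond has come means the share made of its change in Wiberg bond order between the path's two ends. The step has a barrier of 14.9 kcal/mol and a reaction energy of +2.9 kcal/mol. The saddle point in numbers: B2-C9 1.76 Å (bond order 0.64) and B2-C3 1.92 Å (bond order 0.52). At the saddle point the two forming and breaking bonds have come 57% of their way on the mean; its class, 135 steps computed alike, has a median of 54%, with eight of ten from 49% to 59%: this step lies inside that span. Of these steps the half with a reaction energy of +4.5 kcal/mol or under has its saddle points at a median of 52%, the other half at 54%: 2 points apart, the less uphill half the less far along, but step by step the tie is weak (a correlation of +0.49 between reaction energy and progress; under +0.50): in this class the two halves do not part clearly; this step is of the less uphill half. Taken class by class, 154 classes computed alike: the classes' saddle points lie at a median of 26% in the third with the most downhill median reaction energies (-108.0 kcal/mol to -35.0 kcal/mol), 39% in the middle third, 51% in the third at the uphill end (-10.0 kcal/mol to +38.3 kcal/mol); this step's class, at +4.5 kcal/mol, belongs to the last third; for related steps textbooks know this direction, the more downhill the earlier the saddle point, as the Hammond postulate. On a next step of this step's class allow for 5 points to either side of the class's median: eight of ten or more of its steps lie within that.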